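Bonds to break in `Fc1ccc([C:5]2=[C:3](F)[C:9](=[O:2])[C:1](=[O:8])[O:7]2)cc1>>[O+:8]#[C-:1].Fc1ccc([C:5](=[O:7])[C:3](F)=[C:9]=[O:2])cc1`: O7-C1 and C1-C9; bonds to make between atoms that start apart: none. The step drawn here, read from left to right, is a loss of carbon monoxide from a furan-2,3-dione to an alpha-oxoketene.

The reactant `[O:8]=[C:1]1[O:7][C:5](c2ccc(F)cc2)=[C:3](F)[C:9]1=[O:2]` is a five-membered ring of O7, C1, C9, C3 and C5. C1 is a carbonyl carbon, double-bonded to O8 and singly bonded to the ring oxygen O7 and to C9. C9 is a second carbonyl carbon, double-bonded to O2 and singly bonded to C3. C3 carries a fluorine and is double-bonded to C5. C5 carries a para-fluorophenyl group and is singly bonded to O7.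

Once O7-C1 and C1-C9 are gone, C1 leaves the ring with O8 as `[C-:1]#[O+:8]`. C1-O8 is drawn triple in that small molecule, with a formal minus charge on C1 and a formal plus charge on O8. What remains is the open chain `[O:2]=[C:9]=[C:3](F)[C:5](=[O:7])c1ccc(F)cc1`, and its two ends are O7 and O2. O7-C5 rises to a double bond, which turns C5 into a ketone carbon. C3-C5 drops to a single bond. C9-C3 rises to a double bond. C9 now has two neighbours, each joined to it by a double bond, and that makes it the central carbon of the ketene unit, with C3 as the fluorine-bearing end of that unit.

A solvent model enters by single points alone, on the geometries optimised in the gas phase; all barriers rest on electronic energies from B3LYP-D3(BJ)/def2-SVP; barriers are heights above the reactant at its lowest located minimum. This step's barrier is 35.9 kcal/mol in the gas phase and 39.3 kcal/mol in a conductor-like polarizable continuum model of acetonitrile, and the shift is +3.4 kcal/mol. Among the steps counted for the class, 368 in all, the same change of medium shifts the barrier by +3.1 kcal/mol in the median, and by +1.8 kcal/mol to +3.7 kcal/mol in eight of ten; this step, itself counted, lies within that span. For a further step that belongs to this class, its barrier in the gas phase plus 3.1 kcal/mol stands for the one in the conductor-like model of acetonitrile, in most cases within 1.3 kcal/mol, the farthest that the span runs from its median; such a margin leaves the continuum model's own error aside. This step's barrier by the rule is 35.9 kcal/mol plus 3.1 kcal/mol, which is 39.0 kcal/mol; the calculation in the conductor-like model of acetonitrile gives 39.3 kcal/mol, and that leaves 0.3 kcal/mol, inside the margin; without the 3.1 kcal/mol of the rule the gap is 3.4 kcal/mol.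

How often such an estimate holds was counted on some computed cases of the class; for further cases it may hold less often.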